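How can one saddle point have several barriers, and which of them is the barrier of this step?

Let us begin with the drawing. In `CC(C)/[CH:5]=[N+:1]1/CCC(=O)[N-:8]1` C5 carries an isopropyl group and one hydrogen, and a double bond joins it to N1, which bears the positive charge. This molecule holds a five-membered ring with a carbonyl group in it. N1 and N8 are neighbours in that ring; N8 bears the negative charge and is bonded to the carbon of the carbonyl group. The partner `[CH2:7]=[O:6]` has C7 and O6 joined by a double bond, with two hydrogens on C7. The step as drawn is `CC(C)/[CH:5]=[N+:1]1/CCC(=O)[N-:8]1.[CH2:7]=[O:6]>>CC(C)[C@H:5]1[N:1]2CCC(=O)[N:8]2[O:6][CH2:7]1`. Two bonds form, C5-C7 and N8-O6. C5-N1 drops to a single bond, and C7-O6 drops to a single bond.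

The step drawn here, read from left to right, is a 1,3-dipolar cycloaddition of an azomethine imine to a carbonyl group. This way round is one of two ways in which these two partners could add; calculation alone does not settle which way such partners take in an experiment.

How high does this saddle point stand above the two separated molecules? And what becomes of that height as each further term enters the count? Each figure to come belongs to the one saddle point, and each counts something different.

For a start, energies are given in electronic energy at ωB97M-V/def2-TZVP//B3LYP-D3(BJ)/def2-SVP in the gas phase and a barrier is counted from the separated molecules, unless something else is named. On that footing the step has a barrier that comes to 18.3 kcal/mol in electronic energy above the separated molecules at ωB97M-V/def2-TZVP//B3LYP-D3(BJ)/def2-SVP in the gas phase. Next in line comes a barrier that comes to 21.0 kcal/mol in electronic energy with zero-point energy above the separated molecules at ωB97M-V/def2-TZVP//B3LYP-D3(BJ)/def2-SVP in the gas phase.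

The enthalpy of activation is the enthalpy of the saddle point minus that of the separated molecules, so it carries the zero-point energy and the thermal energy of both. For this step the calculation has a barrier that comes to 19.7 kcal/mol in enthalpy above the separated molecules at ωB97M-V/def2-TZVP//B3LYP-D3(BJ)/def2-SVP in the gas phase.

Free energy comes next, and its harmonic form yields a barrier that comes to 32.8 kcal/mol in free energy (harmonic, 1 atm) above the separated molecules at ωB97M-V/def2-TZVP//B3LYP-D3(BJ)/def2-SVP in the gas phase. Change the treatment of the low modes, and the step has a barrier that comes to 33.0 kcal/mol in free energy (low modes after Grimme, 1 atm) above the separated molecules at ωB97M-V/def2-TZVP//B3LYP-D3(BJ)/def2-SVP in the gas phase.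

One choice remains, the standard state. With the harmonic treatment, the other standard state yields a barrier that comes to 30.9 kcal/mol in free energy (harmonic, 1 M) above the separated molecules at ωB97M-V/def2-TZVP//B3LYP-D3(BJ)/def2-SVP in the gas phase. With the low-mode treatment, it yields a barrier that comes to 31.1 kcal/mol in free energy (low modes after Grimme, 1 M) above the separated molecules at ωB97M-V/def2-TZVP//B3LYP-D3(BJ)/def2-SVP in the gas phase.

And where does the step lead?

The path has a 13.1 kcal/mol reaction energy in electronic energy between the minima at the two ends of the path at ωB97M-V/def2-TZVP//B3LYP-D3(BJ)/def2-SVP in the gas phase. The calculation also has a 20.1 kcal/mol reaction energy in electronic energy between the minima at the two ends of the path at B3LYP-D3(BJ)/def2-SVP in the gas phase.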